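`Fc1c(F)c(F)c(C(c2c(F)c(F)c(F)c(F)c2F)[S@@H+:8][SiH2-:3])c(F)c1F`

Two bonds are at issue, Si3-H8 and S8-H8, in the step `Fc1c(F)c(F)c(C(c2c(F)c(F)c(F)c(F)c2F)[S@@H+:8][SiH2-:3])c(F)c1F>>Fc1c(F)c(F)c(C(c2c(F)c(F)c(F)c(F)c2F)[S:8][SiH3:3])c(F)c1F`. As drawn, from left to right, this step is a shift of a hydrogen from sulfur to silicon in the Lewis adduct of a silylene with a single thiol molecule, the second half of the insertion into the S-H bond, computed in the gas phase. On the left stands a single molecule with opposite formal charges on neighbouring atoms. A methine carbon bears two pentafluorophenyl rings, each a six-membered carbon ring with five fluorine atoms, and that carbon is attached to S8. S8 is three-coordinate and carries the formal positive charge; its three bonds run to that carbon, to Si3 and to H8. Si3 carries the formal negative charge and, beside its bond to S8, two hydrogens. The molecule as a whole is neutral, the two formal charges cancelling. On the right stands again a single molecule, a neutral silyl sulfide. In it S8 is two-coordinate and carries no formal charge, and Si3 bears three hydrogens and likewise no formal charge, H8 being one of the three. The new bond on the product side is Si3-H8, joining that hydrogen to the atom that held the negative charge. The bond that is lost is S8-H8, which in the reactant joined the same hydrogen to the atom that held the positive charge. The two partners of H8, S8 and Si3, are neighbours in the drawing. In this class one molecule becomes another; both reaction energies are differences between the reactant and the product, each at its lowest located minimum, product side less reactant side; energies, geometries and harmonic frequencies alike come from B3LYP-D3(BJ)/def2-SVP, gas phase; each species counts as an ideal gas at 1 atm, 298.15 K; what is called the entropy term is minus the temperature times the change of entropy: plus where entropy is lost, minus where it is gained. The electronic reaction energy of this step, -43.7 kcal/mol, becomes -41.6 kcal/mol in free energy: the correction amounts to +2.1 kcal/mol. By itself the entropy term is +1.5 kcal/mol: no molecule is gained or lost, so almost none of the free motion becomes vibration, or vibration free motion; zero-point energy and thermal enthalpy make up the other +0.6 kcal/mol of the correction. Leaving the class aside and counting all 17,607 computed steps in which one molecule becomes another, none larger than 26 non-hydrogen atoms, the corrections have their median at +0.1 kcal/mol; -1.6 kcal/mol to +3.1 kcal/mol holds four in five; for a step whose class is not counted, that gives the rule by the count of molecules: the electronic reaction energy as it stands, margin 3.0 kcal/mol. Counting this class alone, 141 steps give a median correction of +1.3 kcal/mol, four in five between +0.5 kcal/mol and +2.2 kcal/mol; this step's own correction lies inside that range. Knowing the class sharpens the estimate: add 1.3 kcal/mol to the electronic reaction energy of a further step to reach the one in free energy, margin 0.9 kcal/mol (how far that range reaches from its median: at least four in five of the counted steps stay within that margin); it is the correction's spread that the margin measures: how accurate the reaction energy is at this level is another matter; this class's margin exceeds half of its median correction (0.9 kcal/mol against 1.3 kcal/mol): four in five counted steps are corrected the same way, by anything from +0.5 kcal/mol to +2.2 kcal/mol, so the class's rule gives the sign rather than the amount. Here the rule by the count of molecules leaves -43.7 kcal/mol as it stands, and the calculation gives -41.6 kcal/mol: a gap of 2.1 kcal/mol, inside that rule's margin of 3.0 kcal/mol. With the class's median instead, -43.7 kcal/mol plus 1.3 kcal/mol makes -42.4 kcal/mol, 0.8 kcal/mol away from the computed -41.6 kcal/mol, inside the class's margin of 0.9 kcal/mol; here the class's rule comes nearer.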